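`C=C[C:7]#[N+:1][O-:6].CN(c1ccccc1)[C:9]#[N:8]>>C=C[c:7]1[n:1][o:6][c:9](N(C)c2ccccc2)[n:8]1`

`C=C[C:7]#[N+:1][O-:6].CCN(C)[C:9]#[N:8]>>C=C[c:7]1[n:1][o:6][c:9](N(C)CC)[n:8]1`

Read from left to right, both reactions drawn here are of one class: each is a 1,3-dipolar cycloaddition of a nitrile oxide to a cyano group.

Same in both: the nitrile oxide, a three-atom chain C7, N1, O6, with C7 triple-bonded to N1, a positive formal charge on N1 and a negative one on O6. C7 also carries a vinyl group, drawn unchanged from start to end. Also the same: the other molecule has a cyano group, C9 triple-bonded to N8, and C9 is attached to an amine nitrogen carrying a methyl group. That amine nitrogen has no label.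

Two bonds form in each reaction: C7-N8 and O6-C9. Nothing breaks outright. C7-N1 drops to a double bond. N8-C9 drops to a double bond. The formal charges on N1 and O6 are gone in the drawn product.

What differs is the third substituent on the amine nitrogen: a benzene ring attached through one of its carbons in the phenyl member, a two-carbon chain in the ethyl member. Where it sits: the amine nitrogen is bonded to C9, an atom of the new bond O6-C9, and the changed group hangs on that nitrogen. So the group is on no reacting atom but on a neighbour of one; one atom stands between it and C9.

Each product is an oxadiazole, a ring of five atoms running C7, N1, O6, C9, N8. C7 keeps the vinyl group. C9 keeps the amine nitrogen, with methyl and phenyl on it in the phenyl member, methyl and ethyl in the ethyl member.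

Electronic energy and the gas phase apply to every barrier here; either member's barrier starts from the separated molecules; gaps of 1.0 kcal/mol or less are left uncalled; each structure is the one optimised at B3LYP-D3(BJ)/def2-SVP, whatever the level of its energy. At B3LYP-D3(BJ)/def2-SVP, the phenyl member has a barrier of 7.4 kcal/mol and the ethyl member one of 6.0 kcal/mol; between the two lies a gap of 1.4 kcal/mol, the ethyl member being the lower. The barriers at B3LYP-D3(BJ)/def2-TZVP are 10.7 kcal/mol for the phenyl member and 9.6 kcal/mol for the ethyl member; between the two lies a gap of 1.1 kcal/mol, the ethyl member being the lower. The phenyl member's barrier moves by +3.3 kcal/mol from B3LYP-D3(BJ)/def2-SVP to B3LYP-D3(BJ)/def2-TZVP, the ethyl member's by +3.6 kcal/mol; with its sign, as the ethyl member's barrier less the phenyl member's, the gap reads -1.4 kcal/mol and then -1.1 kcal/mol: a move of 0.3 kcal/mol. Among 60 counted pairs that 45 reactions of the class form, a single barrier moves by a median of 2.6 kcal/mol, the gap of a pair by a median of 0.3 kcal/mol, signs left aside; eight of ten gaps stay within 0.6 kcal/mol; 44 of the pairs have a gap that is called at B3LYP-D3(BJ)/def2-SVP: at B3LYP-D3(BJ)/def2-TZVP the order is kept in 41 of these, turned round in none and too close to call in 3; this pair is among those counted. If a further pair of this class is in question, the gap at B3LYP-D3(BJ)/def2-TZVP is estimated as the gap at B3LYP-D3(BJ)/def2-SVP, plus or minus 0.6 kcal/mol in eight cases of ten; against a gap's 0.3 kcal/mol, a barrier's own median move is 2.6 kcal/mol: twice as much or more; what is counted is what the change of level does to a pair's gap, not the error of either level. Here the gap moves by 0.3 kcal/mol, which is within the allowance of 0.6 kcal/mol; and the order stands: the lower barrier is the ethyl member's at B3LYP-D3(BJ)/def2-SVP and at B3LYP-D3(BJ)/def2-TZVP.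

How often such an estimate holds was counted on some computed cases of the class; for further cases it may hold less often.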